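`N#C[C@H:8]1[C:7](=O)[CH:9]=[C:5]1c1ccccn1`

The bonds to account for are C7-C8, C7-C9, C5-C8 and C9-C5, all of them in the ring of this reaction: `N#C[C@H:8]1[C:7](=O)[CH:9]=[C:5]1c1ccccn1>>N#C/[CH:8]=[C:5](/c1ccccn1)[CH:9]=[C:7]=O`. The step drawn here, read from left to right, is an electrocyclic ring opening of a cyclobutenone to a vinylketene. Start with the reactant, a four-membered ring that reads C5, C8, C7, C9 going round. C7 is the carbonyl carbon, bonded to C8 and C9 in the ring and to its oxygen outside it. C8 is a stereocentre: it carries a hydrogen and the cyano group, and its ring neighbours are C5 and C7. C9 carries a hydrogen and shares the ring double bond C9-C5. C5 carries the pyridine ring, attached through the pyridine carbon next to the ring nitrogen. Neither the pyridine ring nor the cyano group has a bond on the list of changes. Now the changes: C7-C8 breaks, and that opens the four-membered ring. C5-C8 rises to a double bond, C9-C5 drops to a single bond, and C7-C9 rises to a double bond. That makes one bond broken, none formed and three changing order. In the open chain, C7 bears C9 and its oxygen, each through a double bond, as the ketene carbon. C8 now bears its hydrogen, the cyano group and a double bond to C5, and it is no longer a stereocentre. Across C5-C8, as drawn, the cyano group stands cis to C9 and trans to the pyridine ring. Counted from the minimum at the reactant end of the path: electronic energies, gas phase, geometries from B3LYP-D3(BJ)/def2-SVP throughout. Between M06-2X/def2-TZVP and ωB97M-V/def2-TZVP this step's barrier moves by +0.9 kcal/mol: from 24.1 kcal/mol to 25.0 kcal/mol. Its class, 95 steps computed alike, has a median of +1.0 kcal/mol for that change, with eight of ten from +0.6 kcal/mol to +1.5 kcal/mol: this step lies inside that span. A next step of this class computed alike: its barrier at M06-2X/def2-TZVP plus the class's median, give or take 0.5 kcal/mol, is what to expect at ωB97M-V/def2-TZVP: it held in eight of ten or more of these steps. For this step the sum is 25.1 kcal/mol and the barrier at ωB97M-V/def2-TZVP 25.0 kcal/mol: 0.1 kcal/mol apart, within the allowance; taken as it is, the barrier at M06-2X/def2-TZVP misses that at ωB97M-V/def2-TZVP by 0.9 kcal/mol; this step is one of the 95 steps counted.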